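I start with the drawing: `FC(F)(F)[C:2]#[N+:6][S-:1].C/[CH:8]=[N:7]/c1ccc([N+](=O)[O-])cc1>>C[C@H:8]1[C:2](C(F)(F)F)=[N:6][S:1][N:7]1c1ccc([N+](=O)[O-])cc1`. The trifluoromethyl group sits on C2. C8 carries a methyl group and a hydrogen. N7 carries the nitrophenyl ring. N6 stands between C2 and S1, and S1 is the end of that chain. I fix the names now: partner A is `FC(F)(F)[C:2]#[N+:6][S-:1]`, which bears S1, C2 and N6, and partner B is `C/[CH:8]=[N:7]/c1ccc([N+](=O)[O-])cc1`, which bears N7 and C8. The step drawn here, read from left to right, is a 1,3-dipolar cycloaddition of a nitrile sulfide to an imine. This way round is one of two ways in which these two partners could add; calculation alone does not settle which way such partners take in an experiment.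

Now I count bonds. Two bonds form: C2-C8 and S1-N7. No bond breaks. C8-N7 drops to a single bond. C2-N6 is triple on the left and double on the right. The ring in the product holds five atoms. That settles what the drawing can tell me, and I write down what stays open.

How long are the two new bonds at the transition state? The optimised structure has C2-C8 at 2.05 Å and S1-N7 at 2.76 Å at the transition state. I need the end point for scale. The path finishes with C2-C8 at 1.52 Å at the product end of the path and S1-N7 at 1.76 Å.

Lengths alone leave me short, so I turn to bond orders. Charges are IAO charges and bond orders are Wiberg bond orders in the IAO basis, at B3LYP-D3(BJ)/def2-SVP. How far has each new bond come? The saddle point carries a C2-C8 bond order of 0.38 at the transition state and an S1-N7 bond order of 0.23. C2-C8 has covered 39% of the way to its product bond order, and S1-N7 has covered 25% of the way to its product bond order. On average the two forming bonds stand at 32% of their change in bond order. What about the two bonds that lose order? The same structure has a C2-N6 bond order of 2.05 and a C8-N7 bond order of 1.52. I can place the point on the path now. This is an early transition state. The path has a single stage.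

Which partner gives electrons? I look at the charge flow. Partner A has given up 0.06 e of charge at the transition state, and partner B has taken up 0.06 e of charge at the transition state. I check the orbitals of the separated partners on the same question. The gap from the HOMO of partner B to the LUMO of partner A at B3LYP-D3(BJ)/def2-SVP, 5.2 eV, is larger than the gap from the HOMO of partner A to the LUMO of partner B at B3LYP-D3(BJ)/def2-SVP, 4.5 eV.

Now I go to the energy. What follows is free energy (low modes after Grimme, 1 atm) at ωB97M-V/def2-TZVP on geometries from B3LYP-D3(BJ)/def2-SVP in the gas phase, with each barrier counted from the separated molecules, wherever nothing else is named. How high is the step? The climb comes out as a 27.7 kcal/mol barrier at ωB97M-V/def2-TZVP//B3LYP-D3(BJ)/def2-SVP in the gas phase, in free energy (low modes after Grimme, 1 atm), above the separated molecules.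

What does it cost to bend each partner into shape, and what comes back from their contact? I switch to electronic energy for this one question. The 16.0 kcal/mol of electronic energy to distort partner A, the 8.1 kcal/mol of electronic energy to distort partner B and the electronic interaction energy of -18.2 kcal/mol between them add up to the barrier of 5.9 kcal/mol in electronic energy above the separated molecules at B3LYP-D3(BJ)/def2-SVP in the gas phase.

One question remains: where does the step end? It ends with a -25.8 kcal/mol reaction energy at ωB97M-V/def2-TZVP//B3LYP-D3(BJ)/def2-SVP in the gas phase, in free energy (low modes after Grimme, 1 atm), between the separate, relaxed molecules of the two sides.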